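A: Start with the drawings, `[CH:3]1=[CH:5][C@H:8](c2ccoc2)[N:2]=[N:1][CH2:4]1` and `COC[C@H]1C=CCN=N1`. Each is a six-membered ring with a nitrogen-nitrogen double bond and a carbon-carbon double bond.

B: What sits on the atoms that react?

A: C8 carries the varied group, and C8-N2 breaks: the group stands directly on an atom that loses a bond. In one member that group is 3-furyl, joined through a ring carbon. In the other it is methoxymethyl, joined through a methylene carbon that bears the ether oxygen. C4 is a methylene carbon bonded to N1, and C4-N1 breaks as well.

B: What leaves, and what remains?

A: Dinitrogen leaves from N1 and N2. The four carbons C8, C5, C3 and C4 remain as an open chain with two double bonds, `C=C/C=C/c1ccoc1` in the 3-furyl case and `C=C/C=C/COC` in the methoxymethyl case.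

B: What would someone holding only the structures have said about the barriers?

A: The forecaster reasoned that C8 would flatten and take on pi character as C8-N2 weakened. It expected the furan ring to overlap with the developing diene. It thought the methoxymethyl group could not conjugate with that system. The forecaster concluded that the 3-furyl member would have the lower barrier. It also guessed how wide the gap would be. Barriers are counted from the reactant at its lowest located minimum; unless something else is named they are given in electronic energy, in the gas phase, at ωB97M-V/def2-TZVP//B3LYP-D3(BJ)/def2-SVP. On the order of the two members, the blind forecast that the 3-furyl member would have the lower barrier holds: the barrier in electronic energy above the reactant at its lowest located minimum at ωB97M-V/def2-TZVP//B3LYP-D3(BJ)/def2-SVP in the gas phase for the methoxymethyl member, 11.6 kcal/mol, is higher than that for the 3-furyl member, 9.3 kcal/mol. The blind forecast of 2.5 kcal/mol for the gap by which the 3-furyl member would lie below the other, both barriers taken in electronic energy above the reactant at its lowest located minimum at ωB97M-V/def2-TZVP//B3LYP-D3(BJ)/def2-SVP in the gas phase, came out 0.2 kcal/mol too large, which counts as a hit.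

B: What does the change do to the barrier, then, going from one member to the other?

A: In the calculation, the barrier in electronic energy above the reactant at its lowest located minimum at ωB97M-V/def2-TZVP//B3LYP-D3(BJ)/def2-SVP in the gas phase of the methoxymethyl member lies 2.3 kcal/mol above that of the 3-furyl member.

B: The group stands on C8. What happens to C8-N2 at the two transition states?

A: By bond order is meant the Wiberg bond order in the IAO basis, at B3LYP-D3(BJ)/def2-SVP. C8-N2 at the transition state of the methoxymethyl member, 1.85 Å, is shorter than that bond at the transition state of the 3-furyl member, 1.91 Å. The share of its change in bond order that C8-N2 has made at the transition state of the 3-furyl member, 40%, and that at the transition state of the methoxymethyl member, 39%, are about the same.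

B: And C4-N1, at the methylene end of the ring?

A: C4-N1 at the transition state of the methoxymethyl member, 1.80 Å, is longer than that bond at the transition state of the 3-furyl member, 1.69 Å. The share of its change in bond order that C4-N1 has made at the transition state of the 3-furyl member, 26%, is smaller than that at the transition state of the methoxymethyl member, 36%.

B: How do the two bonds stand inside each member?

A: Take the 3-furyl member: C4-N1 at the transition state of the 3-furyl member, 1.69 Å, is shorter than C8-N2, 1.91 Å. For the methoxymethyl member, C8-N2 at the transition state of the methoxymethyl member, 1.85 Å, is longer than C4-N1, 1.80 Å. C8-N2 and C4-N1 are about equally far along at the transition state of the methoxymethyl member.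

B: Where on the path do these structures stand, and where does the step end?

A: The transition state is early in both members. As for the end point, the reaction energy in electronic energy between the separate, relaxed molecules of the two sides at ωB97M-V/def2-TZVP//B3LYP-D3(BJ)/def2-SVP in the gas phase for the 3-furyl member, -42.2 kcal/mol, is lower than that for the methoxymethyl member, -36.5 kcal/mol.

B: What do the barriers look like at the level used for the geometries?

A: The barrier in electronic energy above the reactant at its lowest located minimum at B3LYP-D3(BJ)/def2-SVP in the gas phase for the 3-furyl member, 5.8 kcal/mol, is lower than that for the methoxymethyl member, 8.4 kcal/mol.

B: Does the C4-N1 distance at the transition state go along with the barrier in this pair?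

A: In this pair the lower barrier in electronic energy above the reactant at its lowest located minimum at ωB97M-V/def2-TZVP//B3LYP-D3(BJ)/def2-SVP in the gas phase goes with the shorter C4-N1 distance at the transition state.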